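The ketene `COC[C:8](=[C:6]=O)COC` has a cumulated chain of three atoms. Its terminal carbon C8 carries two methoxymethyl groups, and its central carbon C6 carries the carbonyl oxygen and no other group. The alkyne `[CH:9]#[C:2]C` has a triple bond between C2 and C9: C2 carries the methyl group and C9 carries a hydrogen. The reaction as drawn is `COC[C:8](COC)=[C:6]=O.C[C:2]#[CH:9]>>COC[C:8]1(COC)[C:6](=O)[C:2](C)=[CH:9]1`. As drawn, from left to right, this step is a [2+2] cycloaddition of a ketene with an alkyne to a cyclobutenone. Two bonds form, C8-C9 and C6-C2, and each joins a carbon of the ketene to a carbon of the alkyne. The double bond C8-C6 drops to a single bond and the triple bond C2-C9 drops to a double bond, while the carbonyl group on C6 stays in place. The product `COCC1(COC)C=C(C)C1=O` holds a four-membered ring.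

From these structures the forecaster reasoned that C6 would be the electrophilic site of the ketene. It reasoned that the carbonyl oxygen would drain electron density from that carbon. The alkyne should therefore attack C6 first, with C6-C2 forming before C8-C9. The forecaster expected C8-C9 to form only afterwards on the descent, with the two methoxymethyl groups on C8 slowing that closure. The path would then run in two stages through one transition state. That transition state should lie roughly midway along the path. The forecaster inferred the height of the barrier from two assumptions about reactivity. Alkynes would react less readily than alkenes with ketenes, and this ketene would offer no extra activation.

For the path itself, unless something else is named, an energy here is an electronic energy at B3LYP-D3(BJ)/def2-SVP in the gas phase, and a barrier is counted from the complex of the two partners. Charges are IAO charges and bond orders are Wiberg bond orders in the IAO basis. For the four atoms C6, C2, C8 and C9 on the climb, at 25% of the stretch of the path in which the bonds change the electronic energy at B3LYP-D3(BJ)/def2-SVP in the gas phase is 29.6 kcal/mol above the complex of the two partners, with C8-C9 at 2.63 Å (bond order 0.14), C6-C2 at 1.79 Å (0.48).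

Where does the transition state lie? The transition state lies at 35% of the stretch of the path in which the bonds change. At the transition state, C6-C2 is further along than C8-C9. The blind forecast that the transition state would be central holds: the two forming bonds have made 47% of their change in bond order at the transition state, on average: by that measure (under 40% early, over 60% late) it is central; where it lies on the way, in per cent of the stretch, is another measure.

Do the two new bonds change together or one after the other? The blind forecast that C6-C2 would change before C8-C9 along the path holds: along the path C8-C9 lags behind C6-C2. C6-C2 reaches half of its change at 27% of the stretch of the path in which the bonds change, and C8-C9 reaches half of its change at 53% of that stretch. As for the shape of the whole profile, the blind forecast that the path would run in two stages does not hold: the path has a single stage.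

Then the bond to look at is C8-C9, with C6-C2 beside it: at 74% of the stretch of the path in which the bonds change the electronic energy at B3LYP-D3(BJ)/def2-SVP in the gas phase is 18.1 kcal/mol above the complex of the two partners, with C8-C9 at 1.99 Å (bond order 0.72), C6-C2 at 1.50 Å (0.93). At 74% of that stretch the path is not yet at its end: the energy there lies 53.8 kcal/mol above the minimum at the product end of the path. The step has a reaction energy of -35.7 kcal/mol in electronic energy between the minima at the two ends of the path at B3LYP-D3(BJ)/def2-SVP in the gas phase.

How high is the barrier? The calculation gives a barrier of 35.0 kcal/mol in electronic energy above the complex of the two partners at ωB97M-V/def2-TZVP//B3LYP-D3(BJ)/def2-SVP in the gas phase. The profile along the path has a barrier of 30.5 kcal/mol in electronic energy above the complex of the two partners at B3LYP-D3(BJ)/def2-SVP in the gas phase. The blind forecast of 29.0 kcal/mol for the barrier in electronic energy above the complex of the two partners at B3LYP-D3(BJ)/def2-SVP in the gas phase came out 1.5 kcal/mol too low, which counts as a hit.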